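Bonds to make and break, with the labels of `CC[S:3]C.Clc1ccc([C:2](=[O:6])[O:8][OH:9])cc1>>CC[S@:3](C)=[O:9].Clc1ccc([C:2]([OH:6])=[O:8])cc1`: S3-O9 forms, H9-O6 forms, O9-H9 breaks and O9-O8 breaks. The step drawn here, read from left to right, is an oxidation of a sulfide or thiophene at sulfur by a peracid.

The sulfide is ethyl methyl sulfide, `CC[S:3]C`. S3 carries an ethyl group and a methyl group, and no charge is drawn on it. The peracid is para-chloroperbenzoic acid, `[O:6]=[C:2]([O:8][OH:9])c1ccc(Cl)cc1`. Its benzene ring has chlorine at one position and C2 at the position opposite. C2 is bonded to the ring, to O6 by a double bond and to O8 by a single bond. O8 is joined to O9, and O9 carries H9, so the chain out from C2 runs through two oxygens and ends in the hydrogen.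

O9 is the one heavy atom that passes from one molecule to the other. H9 stays with the peracid's atoms: it passes from O9 to O6, within the same molecule. Around C2 the two carbon-oxygen bonds trade roles: C2-O8 rises to a double bond and C2-O6 drops to a single bond. No bond changes at the chlorine, in the ring, or in the ethyl and methyl groups.

What comes out is ethyl methyl sulfoxide, `CC[S@:3](C)=[O:9]`, with O9 now on S3 and a defined configuration drawn at that sulfur, and para-chlorobenzoic acid, `[O:8]=[C:2]([OH:6])c1ccc(Cl)cc1`, with the former H9 now on O6.

Gas phase, electronic energies, barriers from the separated molecules; the geometries come from B3LYP-D3(BJ)/def2-SVP. 2.5 kcal/mol at B3LYP-D3(BJ)/def2-SVP, 3.2 kcal/mol at B3LYP-D3(BJ)/def2-TZVP: this step's barrier moves by +0.7 kcal/mol between the two. Of its class 56 steps are computed alike: for them that move has a median of +0.6 kcal/mol, and eight of ten lie between -0.8 kcal/mol and +2.1 kcal/mol: this step lies inside that span. For a next step of this class computed alike: add the class's median to the barrier at B3LYP-D3(BJ)/def2-SVP and allow for 1.5 kcal/mol: so near the sum came to the barrier at B3LYP-D3(BJ)/def2-TZVP in eight of ten or more of these steps. For this step too the sum came within the allowance: 3.1 kcal/mol, 0.1 kcal/mol from its barrier at B3LYP-D3(BJ)/def2-TZVP.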